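`C=CC[N+:2](=[CH2:9])[O-:7].c1ccc([C:3]#[CH:6])nc1`

Two bonds have to be made: C9-C6 forms between the methylene carbon of `C=CC[N+:2](=[CH2:9])[O-:7]` and the terminal alkyne carbon of `[CH:6]#[C:3]c1ccccn1`, and O7-C3 forms between the oxide oxygen and the alkyne carbon that bears the pyridyl ring. As drawn, C9-N2 drops to a single bond, and the triple bond of the alkyne becomes the double bond of the product `C=CC[N:2]1[CH2:9][CH:6]=[C:3](c2ccccn2)[O:7]1`, a ring of five atoms that holds N2, C9, C6, C3 and O7. The allyl group on N2 and the pyridyl group on C3 are carried through unchanged. At the transition state the reacting atoms form a ring of five atoms.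

How high does this saddle point stand, and how does the answer depend on what is being quoted? A convention comes before any number: barriers are counted from the separated molecules; unless something else is named they are given in electronic energy, in the gas phase, at ωB97M-V/def2-TZVP//B3LYP-D3(BJ)/def2-SVP. In that convention the step has a barrier in electronic energy above the separated molecules at ωB97M-V/def2-TZVP//B3LYP-D3(BJ)/def2-SVP in the gas phase that comes to 10.8 kcal/mol.

The kind of energy is varied next. Zero-point energy is the vibrational energy that a molecule keeps even in its lowest vibrational state. With that term included, the calculation gives a barrier in electronic energy with zero-point energy above the separated molecules at ωB97M-V/def2-TZVP//B3LYP-D3(BJ)/def2-SVP in the gas phase that comes to 11.9 kcal/mol. The thermal terms then lead to a barrier in enthalpy above the separated molecules at ωB97M-V/def2-TZVP//B3LYP-D3(BJ)/def2-SVP in the gas phase that comes to 11.5 kcal/mol. What becomes of the number once two molecules are counted as one species? The harmonic treatment yields a barrier in free energy (harmonic, 1 atm) above the separated molecules at ωB97M-V/def2-TZVP//B3LYP-D3(BJ)/def2-SVP in the gas phase that comes to 24.6 kcal/mol. For the size of this step, going from electronic energy to free energy (harmonic, 1 atm) at B3LYP-D3(BJ)/def2-SVP in the gas phase raises the barrier, counted from the separated molecules, by 13.8 kcal/mol. With the low modes handled differently, the same saddle point shows a barrier in free energy (low modes after Grimme, 1 atm) above the separated molecules at ωB97M-V/def2-TZVP//B3LYP-D3(BJ)/def2-SVP in the gas phase that comes to 25.6 kcal/mol. A change of standard state on the harmonic value leaves a barrier in free energy (harmonic, 1 M) above the separated molecules at ωB97M-V/def2-TZVP//B3LYP-D3(BJ)/def2-SVP in the gas phase that comes to 22.8 kcal/mol.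

The level of theory is the second variable, with the structures held fixed: on the geometries optimised at B3LYP-D3(BJ)/def2-SVP, the saddle point's and those of the minima on both sides, the barrier in electronic energy above the separated molecules in the gas phase comes to 3.6 kcal/mol at B3LYP-D3(BJ)/def2-SVP, 3.1 kcal/mol at B3LYP-D3(BJ)/6-31G(d), 6.9 kcal/mol at PBE0-D3(BJ)/def2-TZVP, 6.9 kcal/mol at ωB97X-D/def2-SVP and 10.8 kcal/mol at ωB97M-V/def2-TZVP. Against the level of the geometry, in electronic energy in the gas phase, the change from B3LYP-D3(BJ)/def2-SVP to PBE0-D3(BJ)/def2-TZVP//B3LYP-D3(BJ)/def2-SVP raises the barrier, counted from the separated molecules, by 3.3 kcal/mol. Likewise, in electronic energy in the gas phase, the change from B3LYP-D3(BJ)/def2-SVP to ωB97X-D/def2-SVP//B3LYP-D3(BJ)/def2-SVP raises the barrier, counted from the separated molecules, by 3.4 kcal/mol. For the other small basis, in electronic energy in the gas phase, the change from B3LYP-D3(BJ)/def2-SVP to B3LYP-D3(BJ)/6-31G(d)//B3LYP-D3(BJ)/def2-SVP moves the barrier, counted from the separated molecules, by 0.4 kcal/mol, which counts as about the same.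

The medium comes after the levels. For acetonitrile, going from the gas phase to a conductor-like polarizable continuum model of acetonitrile at B3LYP-D3(BJ)/def2-SVP, in electronic energy, raises the barrier, counted from the separated molecules, by 3.4 kcal/mol, while going from the gas phase to the SMD (solvation model based on density) continuum model of acetonitrile at B3LYP-D3(BJ)/def2-SVP, in electronic energy, raises the barrier, counted from the separated molecules, by 2.4 kcal/mol. For toluene, going from the gas phase to a conductor-like polarizable continuum model of toluene at B3LYP-D3(BJ)/def2-SVP, in electronic energy, raises the barrier, counted from the separated molecules, by 1.9 kcal/mol, and going from the gas phase to the SMD (solvation model based on density) continuum model of toluene at B3LYP-D3(BJ)/def2-SVP, in electronic energy, raises the barrier, counted from the separated molecules, by 1.5 kcal/mol.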